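`C[C:8](F)=[C:9]=O.C1C[CH:5]=[CH:6]1`

Two bonds have to be made: C8-C5 forms and C9-C6 forms. No bond of the drawn structures is broken outright. C8-C9 drops to a single bond, and C6-C5 drops to a single bond as well.

Which molecules bring these atoms? C8 and C9 belong to `C[C:8](F)=[C:9]=O`, where C8 bears a methyl group and a fluorine and C9 bears the oxygen. C5 and C6 are the two alkene carbons of the four-membered ring `C1C[CH:5]=[CH:6]1`.

What comes out? The product `C[C@@:8]1(F)[C:9](=O)[C@@H:6]2CC[C@H:5]12` holds a second four-membered ring, made of C8, C9, C6 and C5, joined to the old ring along C6-C5. C9 keeps its oxygen as a ketone, and C8 keeps its methyl group and its fluorine.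

Where were the structures found? The saddle point and the minima on both sides were optimised at B3LYP-D3(BJ)/def2-SVP in the gas phase; each of the other levels is a single point on those structures. As a convention for what comes next, unless something else is named, an energy here is an electronic energy at B3LYP-D3(BJ)/def2-SVP in the gas phase, and a barrier is counted from the separated molecules.

How high is the barrier, and how does the number differ when another level is put on the same set of structures? Three other levels are at hand, and the shifts are told ahead of the barriers themselves.

What does the same hybrid with another basis set and no correction term do? Here, in electronic energy in the gas phase, the change from B3LYP-D3(BJ)/def2-SVP to B3LYP/6-31G(d)//B3LYP-D3(BJ)/def2-SVP raises the barrier, counted from the separated molecules, by 4.4 kcal/mol.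

What does the next level do? In the calculation, in electronic energy in the gas phase, the change from B3LYP-D3(BJ)/def2-SVP to M06-2X/6-31G(d)//B3LYP-D3(BJ)/def2-SVP raises the barrier, counted from the separated molecules, by 1.3 kcal/mol.

And the remaining level? For this saddle point, in electronic energy in the gas phase, the change from B3LYP-D3(BJ)/def2-SVP to ωB97X-D/6-311+G(d,p)//B3LYP-D3(BJ)/def2-SVP raises the barrier, counted from the separated molecules, by 5.0 kcal/mol.

What, then, are the barriers themselves, taken in this order of levels? With the saddle point and the minima on both sides kept as optimised at B3LYP-D3(BJ)/def2-SVP, the barrier in electronic energy above the separated molecules in the gas phase comes to 8.0 kcal/mol at B3LYP-D3(BJ)/def2-SVP, 12.4 kcal/mol at B3LYP/6-31G(d), 9.4 kcal/mol at M06-2X/6-31G(d) and 13.1 kcal/mol at ωB97X-D/6-311+G(d,p).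

What does the step give back once the ring is closed? The geometry's own level yields a -46.6 kcal/mol reaction energy in electronic energy between the separate, relaxed molecules of the two sides at B3LYP-D3(BJ)/def2-SVP in the gas phase. The single points then bring a -41.4 kcal/mol reaction energy in electronic energy between the separate, relaxed molecules of the two sides at B3LYP/6-31G(d)//B3LYP-D3(BJ)/def2-SVP in the gas phase. Next comes a -50.8 kcal/mol reaction energy in electronic energy between the separate, relaxed molecules of the two sides at M06-2X/6-31G(d)//B3LYP-D3(BJ)/def2-SVP in the gas phase. The closing entry is a -49.3 kcal/mol reaction energy in electronic energy between the separate, relaxed molecules of the two sides at ωB97X-D/6-311+G(d,p)//B3LYP-D3(BJ)/def2-SVP in the gas phase.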